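`C=[C:8](C)[CH:1](C)[NH:7][CH:2]=O`

Start with what has to be made and what has to be broken. C8-C2 forms, C8-C1 breaks, C2-N7 breaks, and C1-N7 rises to a double bond. That much can be read from the drawn reaction, `C=[C:8](C)[CH:1](C)[NH:7][CH:2]=O>>[H]/[N:7]=[CH:1]/C.C=[C:8](C)[CH:2]=O`.

In the reactant `C=[C:8](C)[CH:1](C)[NH:7][CH:2]=O`, C1 carries a methyl group, the isopropenyl carbon C8 and the nitrogen N7. N7 in turn carries the formyl carbon C2. The products are the imine `[H]/[N:7]=[CH:1]/C` and the unsaturated aldehyde `C=[C:8](C)[CH:2]=O`. So the formyl group leaves nitrogen and ends on C8, while C8 lets go of C1. The reacting atoms C8, C1, N7 and C2 make up a ring of four atoms at the transition state.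

A drawing tells nothing about timing or cost. What has to be known? Where do the atoms stand along the way, and at what energy? Where on the path does the transition state lie? Do the bonds change in one go or in separate stages? How high is the barrier?

Two conventions come before any number. On the energies: energies are given in electronic energy at B3LYP-D3(BJ)/def2-SVP in the gas phase, unless something else is named, and a barrier is counted from the minimum at the reactant end of the path. On the bonds: bond orders are Wiberg bond orders in the IAO basis.

The thing to look at now is the gap between C8 and C2, set beside the two bonds that are to break. 26% into the stretch of the path in which the bonds change, the electronic energy at B3LYP-D3(BJ)/def2-SVP in the gas phase stands at 42.7 kcal/mol above the minimum at the reactant end of the path; C8-C2 is 2.17 Å long (bond order 0.08), C8-C1 is 1.60 Å long (0.94), C2-N7 is 1.44 Å long (1.00).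

Where is the top of the path? According to the calculation, the transition state comes at 62% of the stretch of the path in which the bonds change. How does that place look when it is judged by the bonds themselves? Judged by how far the bond changes have come, the transition state is central.

What can be said about the bonds at that top? For one pair the calculation settles it: at the transition state, C2-N7 is less advanced than C8-C2. Is there a pause anywhere on the way, a stretch in which one change is done and another is still waiting? The computed answer is that along the path the bonds change in one stage.

Beyond the top, the same three distances are worth reading again, now with an eye on how the imine and the aldehyde part. 76% into the stretch of the path in which the bonds change, the electronic energy at B3LYP-D3(BJ)/def2-SVP in the gas phase stands at 81.3 kcal/mol above the minimum at the reactant end of the path; C8-C2 is 1.59 Å long (bond order 0.88), C8-C1 is 2.16 Å long (0.17), C2-N7 is 1.85 Å long (0.35).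

That leaves the cost of the whole step. The path's own top corresponds to a barrier of 94.3 kcal/mol in electronic energy above the minimum at the reactant end of the path at B3LYP-D3(BJ)/def2-SVP in the gas phase. Does a second method on the same geometries tell something else? It yields a barrier of 95.2 kcal/mol in electronic energy above the minimum at the reactant end of the path at ωB97M-V/def2-TZVP//B3LYP-D3(BJ)/def2-SVP in the gas phase.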